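What could the forecaster see, and what could it not? It could see the structures and the bonds that change: `[O-:1][c:8]1c(Br)cc(/C=C/C(c2cccc(N(C)C)c2)=O)c(OC)c1.C[CH2:2][Br:6]>>C(c1cc(N(C)C)ccc1)(/C=C/c1c(OC)c[c:8]([O:1][CH2:2]C)c(c1)Br)=O.[Br-:6]`. It could see no energy and no distance. In the substrate, C8 of the ring carries O1, which bears the formal negative charge. The same ring carries a bromine, a methoxy group and a chain with a carbon-carbon double bond and a ketone, and the ketone sits on a second ring with a dimethylamino group. In the bromoethane, C2 carries Br6 and a methyl group. O1-C2 forms and C2-Br6 breaks.

As drawn, the step is a displacement of halide from an alkyl halide by an aryloxide.

What would have to be known to estimate the height? The forecaster pictured a backside attack on C2 in one step. It reasoned that the charge on O1 could spread through the ring and the double bond onto the carbonyl oxygen. The forecaster thought that the bromine next to O1 would draw off further charge. It judged the oxygen a weak nucleophile for an anion. Attack should cost energy because charge would have to gather again on O1. The methyl group on C2 should hinder the backside approach somewhat. The forecaster expected the electronic saddle to lie above the separated partners. Joining two species into one should add a free-energy cost on top of that.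

And what of the shape at the transition state? The forecaster reasoned that a poor nucleophile would make the reaction release less energy than a localized oxygen anion would. It inferred a transition state moderately late in bromide departure. It expected C2-Br6 to be clearly stretched and O1-C2 to remain long.

Each of these claims needs a number, and each number needs a stated origin. OrbMol v2 (a neural network potential) supplied the structures and energies. The scale is gas-phase free energy (1 atm, 298 K, low modes treated after Grimme), from the separated molecules, save where noted.

Do the two sides of the step differ in energy? The computation yields a reaction energy that comes to 4.3 kcal/mol between the separated, relaxed molecules of the two sides. How high, then, is the saddle point? The step as drawn carries a 20.4 kcal/mol barrier. The blind guess of 20.0 kcal/mol for the barrier lay 0.4 kcal/mol too low. A single starting conformer underlies the barrier.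

The next question concerns the bonds, and the charges and the Wiberg bond orders stem from GFN2-xTB. What does the saddle point hold of each of them? The computed structure has an O1-C2 bond order of 0.30 at the saddle, a C2-Br6 bond order of 0.54 and a C8-O1 bond order of 1.40.

Orders alone leave the distances open, so each bond has to be checked in turn. How long is the bond that breaks? Computed values are C2-Br6 at 1.97 Å at the path's start and C2-Br6 at 2.44 Å in the transition state. The guess of 2.38 Å for C2-Br6 was 0.06 Å too short.

What remains is the bond that forms, which the reactants lack. For this bond the optimised structures give O1-C2 at 1.44 Å at the product end of the path and O1-C2 at 2.05 Å in the transition state. The guess of 1.98 Å for O1-C2 turned out 0.07 Å too short. The potential approximates ωB97M-V/def2-TZVPD. The uphill reaction energy belongs to the gas phase, where nothing solvates the small halide ion; in a polar solvent such an alkylation as a rule runs downhill.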